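`COC(=O)C[C:7]#[N+:6][S-:4].Fc1cccc([CH:2]=[O:3])c1`

The group on C2 is the single change between the two reactions. Both start from the same partner, `COC(=O)C[C:7]#[N+:6][S-:4]`, and each meets an aldehyde: `Fc1cccc([CH:2]=[O:3])c1` carries a 3-fluorophenyl group on C2, and `c1coc([CH:2]=[O:3])n1` carries an oxazol-2-yl group on that atom. Nothing else differs.

Which bonds change? The 3-fluorophenyl member reacts as `COC(=O)C[C:7]#[N+:6][S-:4].Fc1cccc([CH:2]=[O:3])c1>>COC(=O)C[C:7]1=[N:6][S:4][C@@H:2](c2cccc(F)c2)[O:3]1`, the oxazol-2-yl member as `COC(=O)C[C:7]#[N+:6][S-:4].c1coc([CH:2]=[O:3])n1>>COC(=O)C[C:7]1=[N:6][S:4][C@H:2](c2ncco2)[O:3]1`. C7-O3 and S4-C2 form in the same step. O3-C2 drops to a single bond, and C7-N6 is drawn triple on the left and double on the right. Each product holds a five-membered ring of carbon, nitrogen, sulfur, carbon and oxygen.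

Where does the varied group sit? It stands directly on C2, an atom that gains a bond to S4 and keeps its bond to O3. The oxygen O3 is the atom that joins C7.

What does the exchange on C2 do to the barrier? For the energies, the level is ωB97M-V/def2-TZVP//B3LYP-D3(BJ)/def2-SVP in the gas phase, the energies are given in electronic energy and a barrier is counted from the separated molecules, unless something else is named. Across the pair, from the 3-fluorophenyl member to the oxazol-2-yl member the barrier in electronic energy above the separated molecules at ωB97M-V/def2-TZVP//B3LYP-D3(BJ)/def2-SVP in the gas phase goes down by 1.8 kcal/mol, from 1.9 kcal/mol to 0.1 kcal/mol.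

The transition states come next, and bond orders are Wiberg bond orders in the IAO basis, at B3LYP-D3(BJ)/def2-SVP. Where on the path do they stand? The transition state is early in both members. Does the exchange shift S4-C2, the bond at the atom that carries the group? Does it shift C7-O3, the bond at the oxygen of that carbonyl, and how evenly do the two bonds grow? Set side by side, the two members are about the same in the mean share of their change in bond order that the two forming bonds have made, the share of its change in bond order that C7-O3 has made, the share of its change in bond order that S4-C2 has made and the synchronicity, all at the transition state.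

Where does each step end? Both products have C2 bonded to S4 and O3, and both have O3 bonded to C7. For the two ends of the step, the reaction energy in electronic energy between the separate, relaxed molecules of the two sides at ωB97M-V/def2-TZVP//B3LYP-D3(BJ)/def2-SVP in the gas phase for the oxazol-2-yl member, -42.4 kcal/mol, is lower than that for the 3-fluorophenyl member, -40.5 kcal/mol.

Does the difference in barrier depend on the method behind the energies? The barrier in electronic energy above the separated molecules at B3LYP-D3(BJ)/def2-SVP in the gas phase for the 3-fluorophenyl member, -3.0 kcal/mol, and that for the oxazol-2-yl member, -3.3 kcal/mol, are about the same.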